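`Fc1cccc([C:11]2=[CH:5][CH2:4][CH:10]=[CH:7][CH2:6]2)c1`

One bond has to be made, H4-H6, and two have to be broken, H4-C4 and C6-H6, in the step `Fc1cccc([C:11]2=[CH:5][CH2:4][CH:10]=[CH:7][CH2:6]2)c1>>Fc1cccc(-[c:11]2[cH:5][cH:4][cH:10][cH:7][cH:6]2)c1.[H][H]`. The step drawn here, read from left to right, is a loss of dihydrogen from a cyclohexa-1,4-diene to an arene. On the left stands a single molecule: a six-membered carbocycle with two double bonds and a meta-fluorophenyl group on one alkene carbon. In the labelled ring the double bonds are C5-C11 and C7-C10, and the single bonds C4-C5, C4-C10, C6-C7 and C6-C11 link them through two methylene carbons, C4 and C6. C6 is bonded to C11, the carbon that bears the aryl group, whereas both ring neighbours of C4, C5 and C10, carry one hydrogen each. H4 is one of the two hydrogens on C4, and H6 is one of the two on C6. On the right stand two molecules. One is meta-fluorobiphenyl, in which the labelled ring is a benzene ring joined through C11 to the fluorinated ring, and C4 and C6 carry one hydrogen each. The other is dihydrogen, made of H6 and H4. A reaction energy is the difference between the separate, relaxed molecules of the two sides; the geometries come from B3LYP-D3(BJ)/def2-SVP and stay the same at both levels; the energies are electronic, in the gas phase. This step's reaction energy is -2.9 kcal/mol at B3LYP/def2-SVP and -1.6 kcal/mol at B3LYP-D3(BJ)/def2-SVP; the shift is +1.3 kcal/mol. Over 117 counted steps of this class, the shift has its median at +1.3 kcal/mol; +1.2 kcal/mol to +1.9 kcal/mol holds eight of ten; this step, one of those counted, lies inside that span. Given a further step of the class, add 1.3 kcal/mol to its reaction energy at B3LYP/def2-SVP to estimate the one at B3LYP-D3(BJ)/def2-SVP, with a margin of 0.6 kcal/mol (how far the span above reaches from its median); that margin is on the change of level alone. On this step -2.9 kcal/mol plus 1.3 kcal/mol gives -1.6 kcal/mol, which is the value computed at B3LYP-D3(BJ)/def2-SVP to the tenth.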